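`CC(C)[C:8]#[C:4][CH2:6][O:9][S:1]C(C)(C)C`

An isopropyl group sits on C8, one end of a carbon-carbon triple bond. The other end of that triple bond, C4, carries the methylene carbon C6. C6 holds O9, O9 is joined to S1, and S1 carries a tert-butyl group. The whole step, as drawn, is `CC(C)[C:8]#[C:4][CH2:6][O:9][S:1]C(C)(C)C>>CC(C)[C:8](=[C:4]=[CH2:6])[S@@:1](C(C)(C)C)=[O:9]`. As drawn, from left to right, this step is a [2,3]-sigmatropic rearrangement of a propargylic sulfenate to an allenyl sulfoxide.

Which bonds change? Comparing the two sides, C6-O9 breaks and C8-S1 forms. Sulfur thus ends up on the carbon that bears the isopropyl group, and the oxygen stays on sulfur alone. C4-C6 and O9-S1 each rise to a double bond, while C8-C4, triple in the reactant, is drawn double in the product. S1 has two neighbours in the reactant, O9 and a carbon of the tert-butyl group, and three in the product, where C8 joins them. Neither side as drawn holds a ring. At the saddle point, the reacting atoms C8, C4, C6, O9 and S1 form a ring of five atoms.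

How high is that saddle point, and what does the answer owe to the level? Here the level is B3LYP-D3(BJ)/def2-SVP in the gas phase, energies are told in electronic energy and a barrier is measured from the reactant at its lowest located minimum, save where something else is named. The saddle point and the minima on both sides were optimised at this level, and every other level named below is a single point on those geometries.

What does the first of the other levels do to the barrier? For this saddle point, set against B3LYP-D3(BJ)/def2-SVP, B3LYP/6-31G(d)//B3LYP-D3(BJ)/def2-SVP raises the barrier, counted from the reactant at its lowest located minimum, by 2.6 kcal/mol; both barriers are in electronic energy in the gas phase.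

The next level keeps that basis set and changes the functional. What happens to the barrier there? On those geometries, set against B3LYP-D3(BJ)/def2-SVP, M06-2X/6-31G(d)//B3LYP-D3(BJ)/def2-SVP raises the barrier, counted from the reactant at its lowest located minimum, by 7.4 kcal/mol; both barriers are in electronic energy in the gas phase.

The remaining two levels use the basis set of the geometry's own level. What do they do? For the ring of five atoms, set against B3LYP-D3(BJ)/def2-SVP, PBE0-D3(BJ)/def2-SVP//B3LYP-D3(BJ)/def2-SVP raises the barrier, counted from the reactant at its lowest located minimum, by 1.3 kcal/mol; both barriers are in electronic energy in the gas phase. The last one is a separate question, and on the same structures, set against B3LYP-D3(BJ)/def2-SVP, ωB97X-D/def2-SVP//B3LYP-D3(BJ)/def2-SVP raises the barrier, counted from the reactant at its lowest located minimum, by 7.1 kcal/mol; both barriers are in electronic energy in the gas phase.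

With the shifts told, what are the barriers themselves? One set of structures, the saddle point and the minima on both sides as optimised at B3LYP-D3(BJ)/def2-SVP, gives a barrier in electronic energy above the reactant at its lowest located minimum in the gas phase of 20.7 kcal/mol at B3LYP-D3(BJ)/def2-SVP, 23.3 kcal/mol at B3LYP/6-31G(d), 28.1 kcal/mol at M06-2X/6-31G(d), 22.0 kcal/mol at PBE0-D3(BJ)/def2-SVP and 27.8 kcal/mol at ωB97X-D/def2-SVP.

One question remains: how do the two ends of the step stand to each other at each level? For the sulfenate and the allenyl sulfoxide, the calculation has a reaction energy of 1.8 kcal/mol in electronic energy between the reactant and the product, each at its lowest located minimum at B3LYP-D3(BJ)/def2-SVP in the gas phase. The first two single points come to a reaction energy of 4.4 kcal/mol in electronic energy between the reactant and the product, each at its lowest located minimum at B3LYP/6-31G(d)//B3LYP-D3(BJ)/def2-SVP in the gas phase and a reaction energy of 5.9 kcal/mol in electronic energy between the reactant and the product, each at its lowest located minimum at M06-2X/6-31G(d)//B3LYP-D3(BJ)/def2-SVP in the gas phase. The remaining two levels give a reaction energy of 0.9 kcal/mol in electronic energy between the reactant and the product, each at its lowest located minimum at PBE0-D3(BJ)/def2-SVP//B3LYP-D3(BJ)/def2-SVP in the gas phase and a reaction energy of 4.7 kcal/mol in electronic energy between the reactant and the product, each at its lowest located minimum at ωB97X-D/def2-SVP//B3LYP-D3(BJ)/def2-SVP in the gas phase. Outside that comparison, for steps of this kind the more reliable ωB97M-V/def2-TZVP puts the barrier about 5 kcal/mol lower than ωB97X-D/def2-SVP does, which would make it about 23 kcal/mol for this step. For steps of this kind ωB97M-V/def2-TZVP puts the reaction energy about 10 kcal/mol lower than ωB97X-D/def2-SVP does, which would make it about -5 kcal/mol for this step. In electronic energy the step is therefore downhill, not uphill.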